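One group separates the two structures: the trifluoromethyl member `COC(=O)[C:3]1=[C:6](C(F)(F)F)[N:7](C)[C:4](=[O:1])[C:9]1=O` has a trifluoromethyl group on C6 where the ethyl member `CC[C:6]1=[C:3](C(=O)OC)[C:9](=[O:8])[C:4](=[O:1])[N:7]1C` has an ethyl group. Everything else in the two drawings is alike: the ester group on C3, the methyl group on N7, the carbonyl groups at C4 and C9. What do these rings do? The step drawn for the trifluoromethyl member is `COC(=O)[C:3]1=[C:6](C(F)(F)F)[N:7](C)[C:4](=[O:1])[C:9]1=O>>COC(=O)[C:3](/[C:6](C(F)(F)F)=[N:7]/C)=[C:9]=O.[C-:4]#[O+:1]`, and the ethyl member is drawn the same way: `CC[C:6]1=[C:3](C(=O)OC)[C:9](=[O:8])[C:4](=[O:1])[N:7]1C>>CC/[C:6]([C:3](C(=O)OC)=[C:9]=[O:8])=[N:7]\C.[C-:4]#[O+:1]`. N7-C4 breaks and C4-C9 breaks, and C4 leaves with O1 as carbon monoxide, with C4-O1 rising to a triple bond. In the open chain that remains, N7-C6 rises to a double bond, C3-C6 drops to a single bond and C9-C3 rises to a double bond.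

Where, then, does the change sit? C6 neither gains nor loses a bond as drawn. It is joined to N7, an atom that loses one. Two questions are open. Does a group in that place alter the barrier at all? And does it reach N7-C4, C4-C9, or both?

The barrier needs a definition of its energy: the setting, unless another is named: electronic energy, ωB97M-V/def2-TZVP//B3LYP-D3(BJ)/def2-SVP, the gas phase; a barrier is measured from the reactant at its lowest located minimum. From the trifluoromethyl member to the ethyl member the barrier in electronic energy above the reactant at its lowest located minimum at ωB97M-V/def2-TZVP//B3LYP-D3(BJ)/def2-SVP in the gas phase goes up by 4.7 kcal/mol, from 41.1 kcal/mol to 45.8 kcal/mol.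

A barrier alone says nothing of the saddle point, and there each breaking bond has to be inspected. For the language of bond change, the bond orders are of Wiberg's kind, in the IAO basis, at B3LYP-D3(BJ)/def2-SVP. The group's own atom is bonded to N7. The bond to examine next is N7-C4. The saddle point of the trifluoromethyl member has 2.10 Å for N7-C4 and 2.16 Å for C4-C9 at the transition state of the trifluoromethyl member, and that of the ethyl member has 2.08 Å for N7-C4 and 2.32 Å for C4-C9 at the transition state of the ethyl member. Setting the two side by side, the two members are about the same in the N7-C4 distance, the mean share of their change in bond order that the two breaking bonds have made and the synchronicity, all at the transition state.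

That leaves C4-C9, the other bond holding C4 in the ring. What length does it have in each structure? In the optimised saddle points, C4-C9 at the transition state of the ethyl member, 2.32 Å, is longer than that bond at the transition state of the trifluoromethyl member, 2.16 Å.

Where on the path do these structures lie? Computed for the pair, the transition state is late in both members. And where does the step end? Once the fragments are apart, the reaction energy in electronic energy between the separate, relaxed molecules of the two sides at ωB97M-V/def2-TZVP//B3LYP-D3(BJ)/def2-SVP in the gas phase for the ethyl member, 31.8 kcal/mol, is higher than that for the trifluoromethyl member, 24.4 kcal/mol.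

A sceptic also asks how far the effect hangs on the level of theory. With the functional and basis of the geometries, the barrier in electronic energy above the reactant at its lowest located minimum at B3LYP-D3(BJ)/def2-SVP in the gas phase for the ethyl member, 48.4 kcal/mol, is higher than that for the trifluoromethyl member, 43.3 kcal/mol.

And the C4-C9 distance at the transition state, does it go along with the barrier?

In this pair the lower barrier in electronic energy above the reactant at its lowest located minimum at ωB97M-V/def2-TZVP//B3LYP-D3(BJ)/def2-SVP in the gas phase goes with the shorter C4-C9 distance at the transition state.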